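Two bonds have to be made in `CC(C)/[CH:3]=[S+:2]/[O-:8].[CH2:1]=[CH2:6]>>CC(C)[C@@H:3]1[S:2][O:8][CH2:6][CH2:1]1`: C3-C1 forms and O8-C6 forms. Two drawn double bonds give way in the same step: C3-S2 drops to a single bond, and C1-C6 drops to a single bond. O8 is drawn with a single line to S2 on both sides of the arrow. In the reactant, S2 bears a formal positive charge and O8 a formal negative charge, while C3 carries one hydrogen and the isopropyl group. The other partner, ethylene, has no substituent: C1 and C6 are both methylene carbons, so the two ends of the alkene are alike as drawn. The three-atom chain C3, S2, O8 has a carbon at one terminus and an oxygen at the other, and these two termini are the atoms that take up the two alkene carbons. C3 bonds to C1 and O8 bonds to C6, which places S2 between C3 and O8 and leaves the former alkene carbons bonded to each other. In the product the atoms run C3, S2, O8, C6, C1 and back to C3, a saturated ring of five atoms with no formal charge on sulfur or oxygen. S2 now has two single bonds, one to C3 and one to O8. C3 has become a stereocentre, still bearing the isopropyl group and its hydrogen, and the product is drawn as one configuration at that carbon. At the saddle point the reacting atoms form a ring of five atoms, and C3-C1 and O8-C6 belong to that ring. How high is that saddle point?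

Energies are electronic, at B3LYP-D3(BJ)/def2-SVP; the barrier is counted from the complex of the two partners; each number in a solvent rests on single points at the gas-phase geometries and is set against the gas phase; 0.5 kcal/mol or less counts as about the same. The calculation finds a barrier of 14.7 kcal/mol in the gas phase. For acetonitrile, the conductor-like model raises the barrier by 1.0 kcal/mol; SMD raises it by 0.2 kcal/mol: the second counts as about the same as in the gas phase. The isopropyl group on C3 stands outside the five reacting atoms. For toluene, the conductor-like model raises the barrier by 0.5 kcal/mol; SMD lowers it by 0.2 kcal/mol: both count as about the same as in the gas phase. C1 and C6 carry two hydrogens each as drawn, in the alkene and in the product alike. In the conductor-like model the barrier comes out about the same in acetonitrile and in toluene: 0.5 kcal/mol apart. The charges are IAO charges. The labelled atoms are C3, S2 and O8 of the sulfur-containing partner and C1 and C6 of ethylene, and at them C3-C1 forms, O8-C6 forms, C3-S2 drops to a single bond and C1-C6 drops to a single bond. At the transition state the labelled atoms bear 0.46 e less charge, signs aside, than at the reactant end of the path. Of every 100 steps computed alike whose labelled atoms bear over 0.10 e less charge, signs aside, at the transition state, acetonitrile in the conductor-like model lowers the barrier in 30, leaves it about the same in 35 and raises it in 35: this step is one of the 35 with the higher barrier; in SMD acetonitrile leaves this step's barrier about the same. Oxidised sulfur needs a larger basis than def2-SVP. On the same geometries the more reliable ωB97M-V/def2-TZVP gives this step a gas-phase barrier of 22.8 kcal/mol.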